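The forecaster's first thought on seeing the two structures was that the terminal carbon of one ketene should act as the nucleophile and the central carbon of the other as the electrophile.

The step drawn here, read from left to right, is a [2+2] cycloaddition of two ketenes to a 4-alkylidene beta-lactone (the diketene type). Partner A is `CCC=[C:1]=[O:5]`, which bears C1 and O5, and partner B is `CC(C)(C)[CH:8]=[C:9]=O`, which bears C8 and C9.

A chemist can read a good deal straight off the drawing. C1 is the central carbon of partner A and O5 is its oxygen, while the ethyl group stands on the carbon at the far end. C9 is the central carbon of partner B, and C8 is the terminal carbon that carries the tert-butyl group. Two bonds must form, C8-C1 and C9-O5. C8-C9 drops to a single bond, and C1-O5 drops to a single bond. The product holds a four-membered ring with one oxygen in it. That ring keeps a carbonyl group, the tert-butyl group and an exocyclic double bond that carries the ethyl group.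

The forecaster reasoned that the tert-butyl group would make C8 a better nucleophile toward C1. It argued that the carbon-carbon bond should run ahead of the carbon-oxygen bond in one asynchronous event. It expected the carbon-oxygen bond to close only as the ring collapsed. The forecaster judged that the climb from the complex should be within thermal reach, and it guessed a single figure for that barrier. At the saddle point, C8-C1 would be fairly advanced. The distance C9-O5 should stay long at that same point. The forecaster pictured one bond well formed and the other barely started. It concluded that the transition state would be central overall.

Now for the calculation, and the energies need their terms set out. Here energies are given in electronic energy at ωB97M-V/def2-TZVP//B3LYP-D3(BJ)/def2-SVP in the gas phase, unless something else is named, and a barrier is counted from the complex of the two partners. The path has a single stage. How high is the climb? The optimised structures give a barrier of 23.2 kcal/mol in electronic energy above the complex of the two partners at ωB97M-V/def2-TZVP//B3LYP-D3(BJ)/def2-SVP in the gas phase. The blind forecast of 21.0 kcal/mol for the barrier in electronic energy above the complex of the two partners at ωB97M-V/def2-TZVP//B3LYP-D3(BJ)/def2-SVP in the gas phase was 2.2 kcal/mol too low. The step as a whole comes with a reaction energy of -29.4 kcal/mol in electronic energy between the minima at the two ends of the path at ωB97M-V/def2-TZVP//B3LYP-D3(BJ)/def2-SVP in the gas phase.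

Next comes the geometry of the saddle point, one bond at a time, starting with the new carbon-carbon bond. The optimised structure has C8-C1 measuring 1.76 Å at the transition state. The forecast of 2.02 Å for C8-C1 was 0.26 Å too long. The finished ring has C8-C1 measuring 1.51 Å at the product end of the path.

The new carbon-oxygen bond gets the same treatment. The saddle structure has C9-O5 measuring 2.40 Å at the transition state. The forecast of 2.35 Å for C9-O5 was 0.05 Å too short, which counts as a hit. In the finished ring the calculation has C9-O5 measuring 1.39 Å at the product end of the path.

Distances alone give a chemist only part of the story, so it helps to look at the electrons as well. Before that, a look at the frontier orbitals of the two molecules. Partner A offers the HOMO of partner A at -6.3 eV at B3LYP-D3(BJ)/def2-SVP and the LUMO of partner A at -1.0 eV at B3LYP-D3(BJ)/def2-SVP. Partner B offers the HOMO of partner B at -6.2 eV at B3LYP-D3(BJ)/def2-SVP and the LUMO of partner B at -1.0 eV at B3LYP-D3(BJ)/def2-SVP. The gap from the HOMO of partner A to the LUMO of partner B at B3LYP-D3(BJ)/def2-SVP, 5.3 eV, and the gap from the HOMO of partner B to the LUMO of partner A at B3LYP-D3(BJ)/def2-SVP, 5.2 eV, are about the same.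

Which way does charge actually travel between the two molecules? A word on terms comes here: by bond order is meant the Wiberg bond order in the IAO basis, by charge the IAO charge, at B3LYP-D3(BJ)/def2-SVP. Partner B has given up 0.44 e of charge at the transition state, and partner A has taken up 0.44 e of charge at the transition state. Atom by atom, partner B carries -0.36 e on C8 at the reactant end of the path and 0.41 e on C9. Those two atoms then carry -0.23 e on C8 at the transition state and 0.54 e on C9. In partner A the calculation has 0.42 e on C1 at the reactant end of the path and -0.29 e on O5. The same two atoms then carry 0.29 e on C1 at the transition state and -0.53 e on O5.

How far have the bonds come at the top of the climb? The two new bonds show a C8-C1 bond order of 0.61 and a C9-O5 bond order of 0.13. The two bonds drawn double in the partners show a C8-C9 bond order of 1.26 and a C1-O5 bond order of 1.49. Put on a scale from start to finish, C8-C1 stands at 61% of its change in bond order, and C9-O5 stands at 13% of its change in bond order. On average the two forming bonds stand at 37% of their change in bond order. The blind forecast that the transition state would be central does not hold: the saddle point is early.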